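Look first at the two molecules as drawn, `CC[C:9]#[N+:6][O-:5]` and `O=C/[CH:8]=[CH:7]/C(F)(F)F`. In the first, C9 carries an ethyl group and is joined to N6, which bears a positive formal charge, and N6 is joined to O5, which bears the negative one. In the second, C7 carries the trifluoromethyl group and C8 carries the formyl group. What has to happen? The bond C9-C7 forms and the bond O5-C8 forms, C7-C8 drops to a single bond, C9-N6 drops to a double bond, and you arrive at the ring of `CCC1=NO[C@H](C=O)[C@H]1C(F)(F)F`. The reacting atoms form a ring of five atoms at the transition state, and the carbonyl of the formyl group is s-cis to the reacting C7-C8 double bond.

How high would you put the climb without a computer? The forecaster reasoned that the formyl group and the trifluoromethyl group both pull the empty orbital of the alkene down. It thought that the ethyl group on C9 pushes the filled orbital of the other partner up. The barrier should therefore lie toward the easy end of its family, and the forecaster expected the trifluoromethyl group beside the new bond at C7 to add some cost. For the reaction energy, the forecaster argued that two pi bonds are traded for two sigma bonds, so a strong release of energy would result. It thought that the lost conjugation of the aldehyde takes a part of that back.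

Before any energy, you need the convention: energies are given in electronic energy at ωB97M-V/def2-TZVP//B3LYP-D3(BJ)/def2-SVP in the gas phase, unless something else is named, and a barrier is counted from the separated molecules. For this saddle point the calculation finds an 8.0 kcal/mol barrier in electronic energy above the separated molecules at ωB97M-V/def2-TZVP//B3LYP-D3(BJ)/def2-SVP in the gas phase. The blind forecast of 11.0 kcal/mol for the barrier in electronic energy above the separated molecules at ωB97M-V/def2-TZVP//B3LYP-D3(BJ)/def2-SVP in the gas phase came out 3.0 kcal/mol too high. On the energy of the whole step: the blind forecast of -44.0 kcal/mol for the reaction energy in electronic energy between the separate, relaxed molecules of the two sides at ωB97M-V/def2-TZVP//B3LYP-D3(BJ)/def2-SVP in the gas phase came out 4.6 kcal/mol too high.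

Is that the only figure you may call the barrier? Let us walk through the kinds of energy. Zero-point energy is the vibrational energy that a molecule keeps even in its lowest state. Computed frequencies supply this term, and going from electronic energy to electronic energy with zero-point energy at B3LYP-D3(BJ)/def2-SVP in the gas phase moves the barrier, counted from the separated molecules, by 1.0 kcal/mol, which counts as about the same. Next, going from electronic energy to enthalpy at B3LYP-D3(BJ)/def2-SVP in the gas phase moves the barrier, counted from the separated molecules, by 0.4 kcal/mol, which counts as about the same. What does free energy do? Here going from electronic energy to free energy (harmonic, 1 atm) at B3LYP-D3(BJ)/def2-SVP in the gas phase raises the barrier, counted from the separated molecules, by 14.0 kcal/mol. With the low modes treated differently, going from electronic energy to free energy (low modes after Grimme, 1 atm) at B3LYP-D3(BJ)/def2-SVP in the gas phase raises the barrier, counted from the separated molecules, by 14.8 kcal/mol. Change the standard state as well, and you have a 20.9 kcal/mol barrier in free energy (low modes after Grimme, 1 M) above the separated molecules at ωB97M-V/def2-TZVP//B3LYP-D3(BJ)/def2-SVP in the gas phase.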